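The ketene `O=[C:9]=[C:2](Cl)Cl` and the alkyne `COC(=O)OC[C:7]#[CH:6]` can join in two ways, and the two ways differ in which alkyne carbon meets which ketene carbon. In the ketene, C9 is the carbonyl carbon and C2 carries both chlorine atoms. In the alkyne, C6 is the terminal carbon with its hydrogen, and C7 is the inner carbon, which bears the methylene group of the carbonate chain.

On the substituted carbon to carbonyl carbon path, `O=[C:9]=[C:2](Cl)Cl.COC(=O)OC[C:7]#[CH:6]>>COC(=O)OC[C:7]1=[CH:6][C:2](Cl)(Cl)[C:9]1=O`, the new bonds are C2-C6 and C9-C7: the carbonyl carbon meets the substituted alkyne carbon. On the unsubstituted carbon to carbonyl carbon path, `O=[C:9]=[C:2](Cl)Cl.COC(=O)OC[C:7]#[CH:6]>>COC(=O)OC[C:7]1=[CH:6][C:9](=O)[C:2]1(Cl)Cl`, the new bonds are C2-C7 and C9-C6: the carbonyl carbon meets the terminal carbon. Each product holds a four-membered ring, with the two chlorine atoms on one ring carbon and the carbonyl group on the next. On both paths, C2-C9 drops to a single bond, and the triple bond between C6 and C7 becomes a double bond. The carbonate chain stands beside the carbonyl carbon in the one product and beside the dichlorinated carbon in the other.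

Three questions are open. How far has each new bond come at each transition state? Which of the two paths comes to the lower barrier? And what sets the two transition states apart? Bond progress comes from the computed bond orders: by bond order is meant the Wiberg bond order in the IAO basis, at B3LYP-D3(BJ)/def2-SVP.

Start with the path that joins C9 to C7. Its transition state shows 2.81 Å for C2-C6 and 1.76 Å for C9-C7 at the transition state of the substituted carbon to carbonyl carbon path. Along this path, C2-C6 has made 14% of its change in bond order, and C9-C7 has made 51% of its change in bond order.

Now the path that joins C9 to C6. Its transition state has 2.89 Å for C2-C7 and 1.79 Å for C9-C6 at the transition state of the unsubstituted carbon to carbonyl carbon path. Here, C2-C7 has made 10% of its change in bond order, and C9-C6 has made 48% of its change in bond order.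

How high are the two barriers? For the energies that follow, here the level is ωB97M-V/def2-TZVP//B3LYP-D3(BJ)/def2-SVP in the gas phase, energies are told in electronic energy and a barrier is measured from the separated molecules, save where something else is named. In the calculation, going from the substituted carbon to carbonyl carbon path to the unsubstituted carbon to carbonyl carbon path lowers the barrier in electronic energy above the separated molecules at ωB97M-V/def2-TZVP//B3LYP-D3(BJ)/def2-SVP in the gas phase by 1.9 kcal/mol, from 19.3 kcal/mol to 17.4 kcal/mol. With these two barriers, the unsubstituted carbon to carbonyl carbon path is favoured over the substituted carbon to carbonyl carbon path, of the paths computed.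

What sets the transition states apart? Take the new bonds one path at a time: C2-C6 at the transition state of the substituted carbon to carbonyl carbon path, 2.81 Å, is longer than C9-C7, 1.76 Å, and C2-C7 at the transition state of the unsubstituted carbon to carbonyl carbon path, 2.89 Å, is longer than C9-C6, 1.79 Å. In bond order, at the transition state of the substituted carbon to carbonyl carbon path, C9-C7 is further along than C2-C6, and C9-C6 is further along than C2-C7 at the transition state of the unsubstituted carbon to carbonyl carbon path. Where along its path does each saddle point stand? The transition state is early in both paths. Turning to the two products, the reaction energy in electronic energy between the separate, relaxed molecules of the two sides at ωB97M-V/def2-TZVP//B3LYP-D3(BJ)/def2-SVP in the gas phase on the substituted carbon to carbonyl carbon path, -56.3 kcal/mol, is higher than that on the unsubstituted carbon to carbonyl carbon path, -57.8 kcal/mol. One further pair of barriers comes from the geometry optimisation itself: the barrier in electronic energy above the separated molecules at B3LYP-D3(BJ)/def2-SVP in the gas phase on the unsubstituted carbon to carbonyl carbon path, 9.8 kcal/mol, is lower than that on the substituted carbon to carbonyl carbon path, 12.9 kcal/mol.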